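`[CH:7]#[N+:2][CH2-:5].c1ccc(CC[C:6]#[CH:9])cc1>>c1ccc(CC[C:6]2=[CH:9][CH2:5][N:2]=[CH:7]2)cc1`

`[CH:7]#[N+:2][CH2-:5].FC(F)(F)C[C:6]#[CH:9]>>FC(F)(F)C[C:6]1=[CH:9][CH2:5][N:2]=[CH:7]1`

One class holds both reactions shown: taken from left to right as drawn, either one is a 1,3-dipolar cycloaddition of a nitrile ylide to an alkyne.

Single change between the two: the benzyl member has a benzyl group where the trifluoromethyl member has a trifluoromethyl group. Left-hand side, in both members: the nitrile ylide, with C7 bearing one hydrogen and triply bonded to N2, N2 carrying the positive charge, and N2 bonded to the methylene end C5, which carries the negative charge; beside it a terminal alkyne, C6 triply bonded to C9, the hydrogen on C9. Right-hand side: one product per member, a five-membered ring with no formal charges. Ring order starting from C5: N2, C7, C6, C9, back to C5. New on the right: C7-C6 and C5-C9 form in both members. Gone: no bond between any two atoms. C6-C9 is triple on the left and double on the right, and the triple bond at nitrogen on the left is a double bond in the ring. Where the changed group sits: not on an atom whose bonds change, but on a neighbour of one. On both sides of each reaction a methylene stands on C6, and the group stands on that methylene.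

Either member's reaction energy is a difference between the separate, relaxed molecules of the two sides: right-hand side less left-hand side; the four reaction energies are electronic energies, computed for the gas phase; reaction energies are ranked with their signs, the more negative being the lower, and not ranked at 1.0 kcal/mol or less apart; reactants and products keep the structures optimised at B3LYP-D3(BJ)/def2-SVP, at whichever level their energy is computed.

Taken at M06-2X/def2-TZVP, the reaction energy is -91.0 kcal/mol in the benzyl member's case and -92.2 kcal/mol in the trifluoromethyl member's: a difference of 1.2 kcal/mol, and the trifluoromethyl member lies lower.

For the reaction energy at ωB97M-V/def2-TZVP the calculation returns -95.5 kcal/mol for the benzyl member and -96.6 kcal/mol for the trifluoromethyl member; the difference comes to 1.1 kcal/mol, and the lower value belongs to the trifluoromethyl member.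

Run the trifluoromethyl member's reaction forwards and the benzyl member's backwards, on paper: the energy of that exchange is the trifluoromethyl member's reaction energy less the benzyl member's.

As the level changes, the benzyl member's reaction energy shifts by -4.5 kcal/mol, the trifluoromethyl member's by -4.4 kcal/mol; the difference reads -1.2 kcal/mol at M06-2X/def2-TZVP and -1.1 kcal/mol at ωB97M-V/def2-TZVP and so changes by 0.1 kcal/mol.

In this class, where 175 pairs of 187 reactions are counted, one reaction energy shifts by 4.8 kcal/mol and a pair's difference by 0.3 kcal/mol (median sizes); in eight pairs out of ten the difference changes by 0.5 kcal/mol at most; 96 pairs can be ranked at M06-2X/def2-TZVP, and at ωB97M-V/def2-TZVP the ranking is unchanged in 85, reversed in none and lost, as too close, in 11; this pair is part of that count.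

On a further pair from this class, no correction is applied: the difference at M06-2X/def2-TZVP is taken over at ωB97M-V/def2-TZVP, and eight times out of ten that misses by 0.5 kcal/mol or less; the ranking is kept in 85 of 96 ranked pairs; one reaction energy alone shifts by 4.8 kcal/mol in the median, at least double the 0.3 kcal/mol of a difference; the accuracy of either level is not what these counts test.

Carried over unchanged, this pair's difference would be off by 0.1 kcal/mol, within the 0.5 kcal/mol allowed; the ranking is the same both times: the trifluoromethyl member lies lower at M06-2X/def2-TZVP and at ωB97M-V/def2-TZVP.

How often such an estimate holds was counted on some computed cases of the class; for further cases it may hold less often.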